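The reacting atoms of `CC(=O)[N-:7][N+:8](C)=[CH2:3]` form a chain of three, with N7 at one end, N8 in the middle and C3 at the other end. N7 bears the acetyl group and the formal negative charge. N8, its neighbour, bears a methyl group and the formal positive charge, and a double bond links it to C3, a methylene end. The second reactant, `CN(C)[CH:4]=[CH2:6]`, offers two reacting atoms, C4 and C6, joined by a double bond. C4 carries a hydrogen and the dimethylamino group, whose nitrogen is bonded directly to it, and C6 is a methylene end.

The reaction as drawn is `CC(=O)[N-:7][N+:8](C)=[CH2:3].CN(C)[CH:4]=[CH2:6]>>CC(=O)[N:7]1[N:8](C)[CH2:3][C@H:4](N(C)C)[CH2:6]1`. Read from left to right, it links the two ends of the three-atom chain to the two carbons of the double bond. Two such pairings can be drawn, and the one drawn here joins C3 to C4 and N7 to C6. C3 thus ends up bonded to N8 and C4, and C6 ends up bonded to C4 and N7. The carbonyl of the acetyl group and the methyl groups on nitrogen take no part in the bond changes as drawn.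

The result is `CC(=O)[N:7]1[CH2:6][C@@H:4](N(C)C)[CH2:3][N:8]1C`, a five-membered ring of two adjacent nitrogens and three carbons. In this ring N7 bears the acetyl group, N8 the methyl group and C4 the dimethylamino group, and the substituted carbon C4 stands between the methylene carbons C3 and C6. The formal charges of the first reactant are gone from the drawn product. C4 has become a stereocentre, with a hydrogen, the dimethylamino group, C3 and C6 as its four substituents, and the product is drawn with one configuration at that centre. The saddle point of this step has the exo shape.

Each number in a solvent rests on single points at the gas-phase geometries, in electronic energy at B3LYP-D3(BJ)/def2-SVP, and is set against the gas phase; the barrier is counted from the complex of the two partners; up to 0.5 kcal/mol counts as about the same. For this step the calculation gives a barrier of 17.2 kcal/mol in the gas phase. In the conductor-like model acetonitrile raises the barrier by 1.8 kcal/mol and toluene raises it by 1.0 kcal/mol. In SMD acetonitrile raises the barrier by 2.2 kcal/mol and toluene raises it by 1.2 kcal/mol. Which of the two continuum models is used, the conductor-like one or SMD, moves the barrier by no more than 0.5 kcal/mol for either solvent. Charges are IAO charges. The labelled atoms are the nitrogens N7 and N8 and the carbons C3, C4 and C6 of the drawn reaction, and at them C3-C4 forms, N7-C6 forms, C3-N8 drops to a single bond and C4-C6 drops to a single bond. The labelled atoms bear 0.31 e less charge, whatever its sign, at the transition state than at the reactant end of the path. Of every 100 steps computed alike whose labelled atoms bear over 0.10 e less charge, signs aside, at the transition state, acetonitrile in the conductor-like model lowers the barrier in 31, leaves it about the same in 36 and raises it in 33: this step is one of the 33 with the higher barrier; in SMD acetonitrile raises this step's barrier.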